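`c1coc([C@H:6]2[CH:7]=[CH:8][CH2:3][CH:9]=[CH:10]2)c1>>c1coc(-[c:6]2[cH:7][cH:8][cH:3][cH:9][cH:10]2)c1.[H][H]`

`c1cc([C@@H:6]2[CH:7]=[CH:8][CH2:3][CH:9]=[CH:10]2)ccn1>>c1cc(-[c:6]2[cH:7][cH:8][cH:3][cH:9][cH:10]2)ccn1.[H][H]`

As drawn, from left to right, either reaction is a loss of dihydrogen from a cyclohexa-1,4-diene to an arene.

Both reactions share one six-membered carbon ring and the same reacting atoms. In the 2-furyl member and in the 4-pyridyl member alike, this ring holds the double bonds C7-C8 and C9-C10, separated by two saturated carbons, C6 and C3, which face each other across the ring. C6 bears the hydrogen H6 and the substituent; C3 bears H3 and a second hydrogen, which stays in place. One bond forms, H6-H3, and two break, H6-C6 and C3-H3. In the ring, C6-C7, C6-C10, C8-C3 and C3-C9 gain double-bond character, and the six carbons end as an arene ring. The one group that is changed is the substituent on C6, an atom that loses a bond. In the 2-furyl member it is a five-membered ring with one oxygen, joined through the carbon next to that oxygen; in the 4-pyridyl member it is a six-membered ring with one nitrogen, joined through the carbon opposite that nitrogen. The group's own atoms carry no reacting bond. Each reaction gives dihydrogen and a biaryl: a phenyl ring joined to furan in the 2-furyl member and to pyridine in the 4-pyridyl member.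

The barriers are given in electronic energy, in the gas phase; one set of geometries, from B3LYP-D3(BJ)/def2-SVP, serves both levels; either member's barrier starts from the reactant at its lowest located minimum; two barriers that lie 1.0 kcal/mol or less apart count as too close to call.

At M06-2X/def2-TZVP the calculation gives 47.4 kcal/mol for the 2-furyl member and 49.1 kcal/mol for the 4-pyridyl member, a gap of 1.7 kcal/mol with the 2-furyl member as the lower.

For the 2-furyl member the barrier at ωB97M-V/def2-TZVP is 47.3 kcal/mol, for the 4-pyridyl member it is 48.7 kcal/mol; the 2-furyl member's is the lower by 1.4 kcal/mol.

The barriers move by -0.1 kcal/mol for the 2-furyl member and by -0.4 kcal/mol for the 4-pyridyl member between M06-2X/def2-TZVP and ωB97M-V/def2-TZVP; with its sign, as the 4-pyridyl member's barrier less the 2-furyl member's, the gap reads +1.7 kcal/mol and then +1.4 kcal/mol: a move of 0.3 kcal/mol.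

Across 107 counted pairs of 71 reactions in this class, the same change of level moves a barrier by 0.6 kcal/mol in the median and a pair's gap by 0.2 kcal/mol, sizes without sign; eight of ten gaps move by 0.4 kcal/mol or less; counted over the 44 pairs whose gap is called at M06-2X/def2-TZVP: the same order at ωB97M-V/def2-TZVP in 41, the other order in none, too close to call in 3; the count takes in this pair too.

For a further pair of this class, the estimate of the gap at ωB97M-V/def2-TZVP is the gap at M06-2X/def2-TZVP, to within 0.4 kcal/mol in eight cases of ten; a barrier by itself moves by 0.6 kcal/mol in the median, at least twice as far as a gap (0.2 kcal/mol); what is counted is what the change of level does to a pair's gap, not the error of either level.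

Worked on this pair: a move of 0.3 kcal/mol, within the allowance of 0.4 kcal/mol; the order of the two holds, with the 2-furyl member the lower at M06-2X/def2-TZVP as at ωB97M-V/def2-TZVP.

How often such an estimate holds was counted on some computed cases of the class; for further cases it may hold less often.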